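`Cl[C:2]([CH:1]=[CH2:3])=[CH2:4].C/[CH:8]=[CH:9]/[N+](=O)[O-]>>C[C@H:8]1[CH2:4][C:2](Cl)=[CH:1][CH2:3][C@@H:9]1[N+](=O)[O-]`

`C[C:2]([CH:1]=[CH2:3])=[CH2:4].C/[CH:8]=[CH:9]/[N+](=O)[O-]>>C[C:2]1=[CH:1][CH2:3][C@H:9]([N+](=O)[O-])[C@@H:8](C)[CH2:4]1`

The two reactions drawn here belong to one class: read from left to right, each is a Diels-Alder reaction.

The single change between the two structures is the group on C2: the chloro member carries a chlorine atom there, the methyl member a methyl group. Everything else in the two drawings is the same. In each reaction, one molecule is a diene whose four carbons run in the order C3, C1, C2, C4, with a double bond at each end of the chain. The other molecule is an alkene with carbons C8 and C9; C8 carries a methyl group of its own in both members, and C9 carries a nitro group. In both reactions, C3-C9 forms and C4-C8 forms, and no bond breaks outright. C3-C1 drops to a single bond, C2-C4 drops to a single bond, C9-C8 drops to a single bond, and C1-C2 rises to a double bond. The changed group sits on an inner carbon of the diene: C2 takes on no new partner, and it stands next to C4, a diene end that gains a new bond. Each product is a six-membered ring, a cyclohexene, built from C8, C4, C2, C1, C3 and C9, with its double bond between C1 and C2. On that ring, C2 keeps the chlorine atom or the methyl group, C8 keeps its methyl group, and C9 keeps the nitro group.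

A gap is called only where it is larger than 1.0 kcal/mol; one set of geometries, from B3LYP-D3(BJ)/def2-SVP, serves both levels; the kind of energy and the medium stay the same throughout: electronic energy, in the gas phase; the two barriers have the same kind of zero: the separated molecules. The chloro member comes to a barrier of 11.4 kcal/mol at B3LYP-D3(BJ)/def2-SVP, the methyl member to one of 10.1 kcal/mol; between the two lies a gap of 1.3 kcal/mol, the methyl member being the lower. The barriers at ωB97M-V/def2-TZVP are 18.1 kcal/mol for the chloro member and 17.2 kcal/mol for the methyl member, a gap of 0.9 kcal/mol: too close to call. Set against B3LYP-D3(BJ)/def2-SVP, ωB97M-V/def2-TZVP moves the chloro member's barrier by +6.7 kcal/mol and the methyl member's by +7.1 kcal/mol: the gap (the methyl member's barrier less the chloro member's) goes from -1.3 kcal/mol to -0.9 kcal/mol and so moves by 0.4 kcal/mol. For the 3,504 pairs counted in this class, which 3,747 reactions make up, barriers move by 6.8 kcal/mol in the median, gaps by 0.4 kcal/mol, each taken without its sign; in eight of ten pairs the gap moves by 0.8 kcal/mol at most; counted over the 2,050 pairs whose gap is called at B3LYP-D3(BJ)/def2-SVP: the same order at ωB97M-V/def2-TZVP in 1,708, the other order in 3, too close to call in 339; this pair is one of those counted. Turning to a further pair of the class, what the gap is at B3LYP-D3(BJ)/def2-SVP serves as the estimate at ωB97M-V/def2-TZVP, and eight of ten stay within 0.8 kcal/mol of that; a barrier by itself moves by 6.8 kcal/mol in the median, at least twice as far as a gap (0.4 kcal/mol); the 0.8 kcal/mol comes from the spread of the gaps' moves and says nothing of the error of either level. Worked on this pair: a move of 0.4 kcal/mol, within the allowance of 0.8 kcal/mol; the methyl member has the lower barrier at B3LYP-D3(BJ)/def2-SVP; at ωB97M-V/def2-TZVP the two are too close to call.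

How often such an estimate holds was counted on some computed cases of the class; for further cases it may hold less often.

Each member's transition state is the endo one; the exo paths are not compared here.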